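`[H]/[N:7]=[N+:1](\[CH2-:4])[CH3:6]`

C4-C6 has to be made and C6-N1 has to be broken in `[H]/[N:7]=[N+:1](\[CH2-:4])[CH3:6]>>[H]/[N:7]=[N:1]\[CH2:4][CH3:6]`. The class of this step gathers steps that start from one molecule, drawn from a public data set and recomputed alike, in each of which, as here, a carbon-carbon bond forms and a carbon-nitrogen bond breaks. For the class it counts which bonds change and which of them share an atom, nothing else in the molecule; no member has more than 10 non-hydrogen atoms. The reactant is a small open-chain molecule with four heavy atoms, and N1 stands at its centre. N1 carries a formal positive charge and has three neighbours: N7 through a double bond, the methyl carbon C6 through a single bond and the methylene carbon C4 through a single bond. C4 carries the formal negative charge and two hydrogens, C6 carries three hydrogens, and N7 carries one hydrogen. The two formal charges sit on neighbouring atoms, and the molecule as a whole is neutral. The methyl group is what changes place: C6 gives up its bond to N1 and takes up a bond to C4, the neighbouring atom on the same nitrogen. At the saddle point, C4, C6 and N1 make up a three-membered ring, with N7 outside it. The product is an open chain whose new feature is an ethyl group on N1, made of C4 and C6. N1 now bears two neighbours, C4 and N7, and both formal charges are gone. Barriers from the minimum at the reactant end of the path, in electronic energy, in the gas phase, on geometries optimised at B3LYP-D3(BJ)/def2-SVP. Between B3LYP-D3(BJ)/def2-SVP and ωB97M-V/def2-TZVP this step's barrier moves by -0.1 kcal/mol: from 61.6 kcal/mol to 61.5 kcal/mol. In its class, 155 steps computed alike, the same change comes to +0.3 kcal/mol in the median and to between -5.1 kcal/mol and +6.3 kcal/mol in eight of ten: this step lies inside that span. In the median the class hardly moves, by +0.3 kcal/mol: what matters is the allowance; the barrier at ωB97M-V/def2-TZVP of a next step computed alike is estimated by its barrier at B3LYP-D3(BJ)/def2-SVP with the class's median added, give or take 6.0 kcal/mol: it held in eight of ten or more of these steps. This step itself: 61.6 kcal/mol at B3LYP-D3(BJ)/def2-SVP against 61.5 kcal/mol at ωB97M-V/def2-TZVP, 0.1 kcal/mol apart; with the median added 61.9 kcal/mol, 0.4 kcal/mol apart: within the allowance; for this one step adding the median widens the miss. This step belongs to the 155 steps counted.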